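`C[C:9]#[C:1]C.COC(=O)C[S:2][OH:5]`

Two bonds have to be made, C9-H5 and C1-S2, and one has to be broken, O5-H5, in this reaction: `C[C:9]#[C:1]C.COC(=O)C[S:2][OH:5]>>COC(=O)C[S@:2](/[C:1](C)=[CH:9]/C)=[O:5]`.

The step drawn here, read from left to right, is a syn addition of a sulfenic acid to an alkyne over five centres, giving the vinyl sulfoxide.

What are the two molecules? The alkyne `C[C:9]#[C:1]C` has C1 and C9 joined by the triple bond, and each of these carbons bears one methyl group. The sulfenic acid `COC(=O)C[S:2][OH:5]` has S2 bonded to O5, and O5 bonded to H5. The other substituent on S2 is a methylene carbon that carries a methyl ester group.

Where do the atoms of the triple bond end up? In the product `C/[CH:9]=[C:1](\C)[S@:2](=[O:5])CC(=O)OC`, C9 bears the former H5 and its methyl group, C1 bears S2 and its methyl group, and C9-C1 is a double bond. As drawn, S2 and H5 stand on one side of that double bond, and the two methyl groups on the other.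

What becomes of the sulfur? H5 leaves O5 and passes to C9, and O5 is drawn doubly bonded to S2. S2 now carries O5, the methylene carbon and C1, and it is drawn as a stereocentre of one configuration.

A barrier is counted from the separated molecules; the barriers told here are electronic energies, all at B3LYP-D3(BJ)/def2-SVP; no structure was relaxed in a solvent model: each such model acts on the gas-phase geometries as they are.

From the gas phase to a conductor-like polarizable continuum model of toluene this step's barrier goes from 11.5 kcal/mol to 12.4 kcal/mol, and the shift is +0.9 kcal/mol.

In the class as counted, 338 steps, this change of medium moves the barrier by +1.8 kcal/mol in the median; +1.4 kcal/mol to +2.1 kcal/mol covers eight of ten steps; this step is one of the counted; it lies below that span.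

If a further step of this class is in question, the barrier in the conductor-like model of toluene is estimated as the one in the gas phase plus 1.8 kcal/mol; the margin that goes with the estimate is 0.4 kcal/mol (so far does the span reach from its median); the margin tells how well the one medium's barrier can stand in for the other's, nothing on the continuum model's accuracy.

With this step's own numbers the rule reads 11.5 kcal/mol plus 1.8 kcal/mol, or 13.3 kcal/mol, and the calculation in the conductor-like model of toluene has 12.4 kcal/mol; the two lie 0.9 kcal/mol apart, outside the margin; the barrier in the gas phase, left as it is, lies just as far from the value computed in the conductor-like model of toluene, 0.9 kcal/mol.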